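`CC[N+:9](=[CH2:8])[O-:4].COC(=O)C[C:3]#[C:5]C`

Both reactions use the same partner, the nitrone `[CH2:8]=[N+:9]([O-:4])CC`, and both alkynes carry a methyl group on C5. In each case the carbon end of the nitrone, C8, joins C5, and its oxygen, O4, joins C3. The labelled reaction for the ester case is `CC[N+:9](=[CH2:8])[O-:4].COC(=O)C[C:3]#[C:5]C>>CC[N:9]1[CH2:8][C:5](C)=[C:3](CC(=O)OC)[O:4]1`. Two bonds form, C8-C5 and O4-C3. In the drawing, C8-N9 drops to a single bond and C5-C3 drops to a double bond. The atoms C8, N9, O4, C3 and C5 end up in a ring of five atoms.

What changes is the group on C3. In the (methoxycarbonyl)methyl member, `C[C:5]#[C:3]CC(=O)OC`, a methylene links C3 to the ester group. In the 1,3-dioxolan-2-yl member, `C[C:5]#[C:3]C1OCCO1`, C3 is bonded directly to a ring carbon that sits between two oxygens. That puts the change on an atom that gains a bond, the one that takes up the nitrone oxygen.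

Some plain questions come up for anyone planning this step. Does the swap move the barrier, and by how much? Does anything shift at the transition state? Where does each reaction end up?

The level is ωB97M-V/def2-TZVP//B3LYP-D3(BJ)/def2-SVP in the gas phase, the energies are given in electronic energy and a barrier is counted from the complex of the two partners, unless something else is named. On the barrier itself, going from the (methoxycarbonyl)methyl member to the 1,3-dioxolan-2-yl member lowers the barrier in electronic energy above the complex of the two partners at ωB97M-V/def2-TZVP//B3LYP-D3(BJ)/def2-SVP in the gas phase by 2.0 kcal/mol, from 20.4 kcal/mol to 18.4 kcal/mol.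

Now the two transition states, side by side. Bond orders are Wiberg bond orders in the IAO basis, at B3LYP-D3(BJ)/def2-SVP. The group sits on C3, and the bond to look at next is O4-C3: how far has it come in each member? Then C8-C5, out at the methyl end: how far has that one come? And how evenly do the two new bonds share the change? The two members are about the same in the mean share of their change in bond order that the two forming bonds have made, the share of its change in bond order that C8-C5 has made, the share of its change in bond order that O4-C3 has made and the synchronicity, all at the transition state. Along the path, the transition state is early in both members.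

Then the finished ring, with the group still on C3: where does each reaction land? The reaction energy in electronic energy between the minima at the two ends of the path at ωB97M-V/def2-TZVP//B3LYP-D3(BJ)/def2-SVP in the gas phase for the (methoxycarbonyl)methyl member, -42.8 kcal/mol, is higher than that for the 1,3-dioxolan-2-yl member, -44.6 kcal/mol.

One last look goes to the barriers from the method behind the geometries. The (methoxycarbonyl)methyl member has a barrier of 17.4 kcal/mol in electronic energy above the complex of the two partners at B3LYP-D3(BJ)/def2-SVP in the gas phase for the (methoxycarbonyl)methyl member. The 1,3-dioxolan-2-yl member has a barrier of 15.1 kcal/mol in electronic energy above the complex of the two partners at B3LYP-D3(BJ)/def2-SVP in the gas phase for the 1,3-dioxolan-2-yl member.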